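The question is which bonds have to be made and broken in `C[N:1]1[C:9](=[O:5])[C:6](=O)[C:7](Cl)=[C:8]1c1ccc(F)cc1>>C/[N:1]=[C:8](\c1ccc(F)cc1)[C:7](Cl)=[C:6]=O.[C-:9]#[O+:5]`, and what stands at the atoms that carry them. The step drawn here, read from left to right, is a loss of carbon monoxide from a pyrrole-2,3-dione to an imidoylketene.

Two bonds have to be broken, N1-C9 and C9-C6, and no bond has to be made between atoms that start apart. The reactant is a ring of five atoms: N1, C9, C6, C7 and C8. N1 carries a methyl group and is bonded to C9 and C8. C9 is a carbonyl carbon, double-bonded to O5 and joined to C6, likewise a carbonyl carbon, whose oxygen bears no label. C7 carries chlorine and is double-bonded to C8, and C8 carries a phenyl ring with fluorine in the para position. C9 has three neighbours in the reactant, N1, C6 and O5, and O5 alone in the carbon monoxide, where the drawing puts a formal negative charge on C9 and a formal positive charge on O5. C9-O5 rises to a triple bond. The other product is an open chain running through N1, C8, C7 and C6. N1-C8 rises to a double bond, and N1 then has two neighbours, the methyl carbon and C8. C7-C8 drops to a single bond. C6-C7 rises to a double bond, and C6 then has two double bonds, one to C7 and one to its oxygen: this is the ketene unit.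

Nothing was optimised in a solvent model: the gas-phase geometries are kept, and the energy in such a model is computed on them as they are; as its zero a barrier has the reactant at its lowest located minimum; the level is B3LYP-D3(BJ)/def2-SVP throughout, and the kind of energy is electronic. This step's barrier is 50.7 kcal/mol in the gas phase and 53.6 kcal/mol in a conductor-like polarizable continuum model of toluene: the change of medium shifts the barrier by +2.9 kcal/mol. Among the steps counted for the class, 245 in all, a median shift of +2.8 kcal/mol is found, and a span of +2.1 kcal/mol to +3.2 kcal/mol for eight of ten; this step is one of the counted; it lies within that span. For a further step that belongs to this class, to get the barrier in the conductor-like model of toluene, add 2.8 kcal/mol to the one in the gas phase, the margin being 0.7 kcal/mol (so far does the span reach from its median); that margin is on the change of medium alone. Worked through for this step, 50.7 kcal/mol plus 2.8 kcal/mol equals 53.5 kcal/mol, and the calculation in the conductor-like model of toluene has 53.6 kcal/mol; the gap, 0.1 kcal/mol, lies inside the margin; with nothing added the gap would be 2.9 kcal/mol.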